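On seeing `C(=C\C1[C@@H]2[CH2:7][C@@H](C2(C)C)C(C=1)=O)/c1ccc(cc1)OC.C1(=O)c2c(C([N:6]1[O:8])=O)cccc2>>COc1ccc(/C=C/C2[C@H]3C(C)([C@@H](C(C=2)=O)[CH:7]3)C)cc1.[N:6]1(C(c2c(cccc2)C1=O)=O)[OH:8]` the forecaster thought that C7 would gain little from its surroundings. The drawing shows a hydrogen atom transfer to the phthalimide N-oxyl radical. The forecaster had the structures, the bonds that change, the method and what was asked, and no number.

The forecaster reasoned that C7 was neither allylic nor benzylic. It argued that the rigid cage would hold the radical orbital away from the enone and the styryl system, which would leave the radical without delocalisation. The forecaster thought that the ring around C7 would make the carbon-hydrogen bond stronger than in an open chain, since that bond should have more s character and the ring should resist the flattening of the radical centre. It judged that the oxygen-hydrogen bond gained by the phthalimide oxyl would be relatively weak, so the step should be uphill in energy. The barrier was expected to exceed that energy change. Some polar help was expected from the electrophilic oxyl, but the forecaster thought that the ketone region nearby would offer little support. The forecaster inferred one figure for the barrier from these points. An uphill transfer should have a late transition state, with the hydrogen closer to the oxygen than to the carbon. The forecaster guessed a length for each of the two bonds on that picture, with C7-H7 the longer and H7-O8 the shorter.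

The reactants carry H7 on C7 and the products carry it on O8: the C7-H7 bond breaks and the H7-O8 bond forms. Barriers count from the partners' complex, in gas-phase electronic energy. Both geometries and energies were obtained with a neural network potential, OrbMol v2. The potential stands in for ωB97M-V/def2-TZVPD. A small network taught on like steps at the potential's target DFT level adjusted the electronic energies and left the geometries unchanged.

The energies come first. This step carries a 21.9 kcal/mol reaction energy, between the minima at either end, the products staying together as one complex. For the height of the transfer, the computation yields a 31.6 kcal/mol barrier; the blind forecast of 21.0 kcal/mol for the barrier ended up 10.6 kcal/mol too low. One arrangement and conformer of the partners was followed, and a lower one is not ruled out.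

Now the geometry. For the nitrogen-oxygen link of the phthalimide unit, the computed structures show N6-O8 measuring 1.25 Å at the reactant end of the path, N6-O8 at 1.33 Å at the transition state and N6-O8 at 1.37 Å at the product end of the path. On the carbon side, the calculation finds a C7-H7 separation of 1.09 Å at the start of the path. The companion value is C7-H7 at 1.35 Å at the transition state; the forecast of 1.34 Å for C7-H7 ended up 0.01 Å too short. On the oxygen side, the optimised structures have H7-O8 at 0.97 Å at the product end. The matching figure is H7-O8 at 1.19 Å at the transition state; the guess of 1.19 Å for H7-O8 turned out right to the printed digit. Zero-point energy is missing from the electronic energies, and a hydrogen moves in this step.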